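`[CH3:3][OH:5].C[C:8](C)=[N:9]c1ccccc1Cl>>[CH2:3]=[O:5].C[CH:8](C)[NH:9]c1ccccc1Cl`

`[CH3:3][OH:5].C[C:8](C)=[N:9]c1c(F)c(F)c(F)c(F)c1F>>[CH2:3]=[O:5].C[CH:8](C)[NH:9]c1c(F)c(F)c(F)c(F)c1F`

Each of the two reactions drawn here, read from left to right, is an uncatalysed transfer of two hydrogens from an alcohol to an imine.

The single change between the two structures is the ring on N9. The 2-chlorophenyl member has a benzene ring with one chlorine, on the ring carbon next to the carbon bonded to N9. In the pentafluorophenyl member, each of the five ring carbons other than the one bonded to N9 bears a fluorine. The ring is bonded directly to N9, and N9 is a reacting atom. The halogens themselves are bonded to ring carbons, and no bond to a ring carbon forms or breaks.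

Everything else is common to both reactions. The alcohol is methanol, with H3 one of the three hydrogens on C3 and H5 the hydrogen on O5. The imine has two methyl groups on C8, and C8 is double-bonded to N9. Two bonds form and two break. H3 passes from carbon to carbon: H3-C3 breaks and H3-C8 forms. H5 passes from oxygen to nitrogen: O5-H5 breaks and H5-N9 forms. C3-O5 rises to a double bond, and C8-N9 drops to a single bond. The products are formaldehyde, the same in both reactions, and a secondary amine. In that amine, C8 carries the former H3 and the two methyl groups, and N9 carries the former H5 and the member's own ring.

Both members' barriers are counted from the separated molecules; each structure is optimised at B3LYP-D3(BJ)/def2-SVP, and the harmonic frequencies are computed on it at the same level; the numbers compared are barriers at B3LYP-D3(BJ)/def2-SVP in the gas phase; two barriers that lie 1.0 kcal/mol or less apart count as too close to call; for the free energies every molecule counts as an ideal gas at 1 atm and 298.15 K; the free energy, unlike the electronic energy, counts that two separate molecules give up free motion to reach one saddle point.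

In electronic energy, the 2-chlorophenyl member has a barrier of 19.2 kcal/mol and the pentafluorophenyl member one of 23.5 kcal/mol; the gap is 4.3 kcal/mol, and the lower barrier is the 2-chlorophenyl member's.

In free energy the barrier is 31.4 kcal/mol for the 2-chlorophenyl member and 34.4 kcal/mol for the pentafluorophenyl member; between the two lies a gap of 3.0 kcal/mol, the 2-chlorophenyl member being the lower.

The change from electronic energy to free energy moves the 2-chlorophenyl member's barrier by +12.2 kcal/mol and the pentafluorophenyl member's by +10.9 kcal/mol; the gap between the two, counted as the pentafluorophenyl member's barrier less the 2-chlorophenyl member's, changes from +4.3 kcal/mol to +3.0 kcal/mol, by 1.3 kcal/mol.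

Over 166 counted pairs, made of 154 reactions of this class, 10.4 kcal/mol is the median size of a barrier's move and 0.5 kcal/mol that of a gap's; eight of ten gaps move by 0.9 kcal/mol or less; the order that is called in electronic energy, in 95 pairs, stands in free energy in 77, is turned round in none and is too close to call in 18; this pair is among those counted.

If a further pair of this class is in question, the estimate of the gap in free energy is the gap in electronic energy, to within 0.9 kcal/mol in eight cases of ten; the barriers themselves move at least twice as far: 10.4 kcal/mol in the median against 0.5 kcal/mol; these numbers are on the change of the kind of energy alone, not on how true the harmonic treatment is.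

The gap of this pair moves by 1.3 kcal/mol, which lies beyond the 0.9 kcal/mol that covers eight cases of ten; and the order stands: the lower barrier is the 2-chlorophenyl member's in electronic energy and in free energy.

How often such an estimate holds was counted on some computed cases of the class; for further cases it may hold less often.

With the geometries unchanged, a better level, ωB97M-V/def2-TZVP, gives electronic barriers of 31.1 kcal/mol for the 2-chlorophenyl member and 34.8 kcal/mol for the pentafluorophenyl member.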